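`O=[C:4]1[CH2:7][C@:6](c2cccc(F)c2)(C(F)(F)F)[O:2]1>>O=[C:4]=[CH2:7].Fc1cccc([C:6](C(F)(F)F)=[O:2])c1`

`O=C(C(F)(F)F)[C@:6]1(C(F)(F)F)[CH2:7][C:4](=O)[O:2]1>>O=[C:4]=[CH2:7].O=C(C(F)(F)F)[C:6](C(F)(F)F)=[O:2]`

One class holds both reactions shown: taken from left to right as drawn, either one is a [2+2] cycloreversion of a beta-lactone to a ketene and a carbonyl compound.

The single change between the two structures is the group on C6: a 3-fluorophenyl ring in the 3-fluorophenyl member, a trifluoroacetyl group in the trifluoroacetyl member. The left-hand side of each reaction is one molecule built on a four-membered lactone ring. That ring runs from O2 to C4, on to C7, then to C6 and back to O2; C4 is the lactone's carbonyl carbon and C7 is a methylene carbon. The right-hand side is two separate molecules: a ketene that holds C4 and C7, and a carbonyl compound that holds C6 and O2. In both reactions C7-C6 and O2-C4 are lost, and the ring is gone with them. C7-C4 rises to a double bond, and C6-O2 rises to a double bond. The changed group sits directly on C6, an atom whose bonds change, on both sides of the arrow. On the left-hand side C6 is a ring carbon; on the right-hand side it is the carbonyl carbon of the carbonyl compound. The ketene holds no part of the group. The 3-fluorophenyl group is joined to C6 through a ring carbon, and its fluorine stands further off, at the meta position. The trifluoroacetyl group is joined to C6 through its own carbonyl carbon, and the right-hand side of that member therefore has two carbonyl groups directly bonded to each other.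

The same structures, those optimised in the gas phase, are used in both media; only the medium changes; the reaction energies stay electronic and at B3LYP-D3(BJ)/def2-SVP; which member has the lower, that is the more negative, reaction energy is said only for differences above 1.0 kcal/mol; a reaction energy is, for both members, the difference between the separate, relaxed molecules of the two sides, left-hand side subtracted from right-hand side.

In the gas phase, 31.0 kcal/mol is computed as the reaction energy of the 3-fluorophenyl member, 37.5 kcal/mol as that of the trifluoroacetyl member; the 3-fluorophenyl member's reaction energy is the lower of the two, by 6.5 kcal/mol.

The 3-fluorophenyl member's reaction energy in a conductor-like polarizable continuum model of toluene amounts to 31.3 kcal/mol, the trifluoroacetyl member's to 37.9 kcal/mol; the difference comes to 6.6 kcal/mol, and the lower value belongs to the 3-fluorophenyl member.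

The trifluoroacetyl member's reaction energy less the 3-fluorophenyl member's equals the energy of an exchange on paper, in which the trifluoroacetyl member's reaction runs forwards and the 3-fluorophenyl member's backwards.

The shifts from the gas phase to the conductor-like model of toluene are +0.3 kcal/mol (the 3-fluorophenyl member) and +0.4 kcal/mol (the trifluoroacetyl member); with its sign, the difference is +6.5 kcal/mol before and +6.6 kcal/mol after the change, 0.1 kcal/mol apart.

In this class, where 170 pairs of 138 reactions are counted, one reaction energy shifts by 0.2 kcal/mol and a pair's difference by 0.2 kcal/mol (median sizes); in eight pairs out of ten the difference changes by 0.5 kcal/mol at most; a lower member is named in the gas phase in 136 pairs; in the conductor-like model of toluene that member stays lower in 135, gives way in none, and the call is too close in 1; this pair is part of that count.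

If the pair is a new one of this class, no correction is applied: the difference in the gas phase is taken over in the conductor-like model of toluene, and eight times out of ten that misses by 0.5 kcal/mol or less; the ranking is kept in 135 of 136 ranked pairs; single reaction energies are shifted no more than differences in this class: 0.2 kcal/mol against 0.2 kcal/mol in the median; the counts compare one setting with the other and give no verdict on the continuum model.

In this pair the difference changes by 0.1 kcal/mol, within the rule's 0.5 kcal/mol; the ranking is the same both times: the 3-fluorophenyl member lies lower in the gas phase and in the conductor-like model of toluene.

How often such an estimate holds was counted on some computed cases of the class; for further cases it may hold less often.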